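Groups first. `COC(=O)C[C:5]#[N+:3][S-:9]` has a methylene on C5, and that methylene carries a methyl ester. C5 itself is triple-bonded to N3, and N3 is bonded to S9; the formal plus sits on N3, the formal minus on S9. Neither N3 nor S9 carries a substituent, and S9 is the end of the chain.

The partner is ethyl propiolate, `CCOC(=O)[C:1]#[CH:4]`: a triple bond between C1 and C4, with an ethyl ester on C1 and a lone hydrogen on C4. Note to self: the ester carbon is bonded straight to C1, whereas the ester of the other molecule stands one methylene away from C5. Both molecules bring an ester, methyl on one and ethyl on the other, and that difference is how to tell them apart when reading the product.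

The whole change as drawn: `COC(=O)C[C:5]#[N+:3][S-:9].CCOC(=O)[C:1]#[CH:4]>>CCOC(=O)[c:1]1[c:5](CC(=O)OC)[n:3][s:9][cH:4]1`. In this one step C5-C1 forms at the carbon end of the chain and S9-C4 forms at the sulfur end. Two bonds form and none breaks. The two triple bonds, C5-N3 and C1-C4, go down in order and stay on as bonds of the new ring.

The product, `CCOC(=O)[c:1]1[c:5](CC(=O)OC)[n:3][s:9][cH:4]1`, is an isothiazole: a five-membered ring of three carbons, one nitrogen and one sulfur, with nitrogen and sulfur adjacent. Going round it: C1, C5, N3, S9, C4, and back to C1. The ethyl ester stays on C1. The methylene with its methyl ester stays on C5, so the two substituted ring carbons are neighbours. C4 keeps its hydrogen and is the ring carbon bonded to sulfur. N3 stays bare, between C5 and S9.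

59 reactions that we have computed ourselves make up a card of this reaction's class: each, as drawn, a 1,3-dipolar cycloaddition of a nitrile sulfide to an alkyne, each with a path that joins its two ends; all of them are computed here along the path that bonds the substituted carbon of the alkyne to the carbon end of the dipole, and vary in the group on the nitrile sulfide's carbon and in the group on the triple bond; the card was counted without this reaction, of which the same holds. The level is ωB97M-V/def2-TZVP//B3LYP-D3(BJ)/def2-SVP in the gas phase, the energies are electronic, and a barrier counts from the separated molecules. From 5.0 kcal/mol to 13.3 kcal/mol run the middle eight tenths of the card's barriers; their median, 6.8 kcal/mol, is what the card estimates for this reaction. As an estimate for a member left out, the median of the others has a mean absolute error of 3.2 kcal/mol; for 37% of the members it lies within two kcal/mol. Computed for this reaction itself, the barrier is 2.2 kcal/mol. That lies under the lower end of the span of the card's middle eight tenths. The estimate missed by 4.6 kcal/mol, too high; that is larger than the card's mean error of 3.2 kcal/mol. At the saddle point, for C5-C1 eight of ten of the card's reactions have 2.31 Å to 2.45 Å; their median, the estimate, is 2.40 Å, and the calculation gives 2.41 Å, 0.01 Å from it; for S9-C4 eight of ten of the card's reactions have 2.55 Å to 2.75 Å; their median, the estimate, is 2.65 Å, and the calculation gives 2.59 Å, 0.06 Å from it. S9-C4 is the longer of the two forming bonds in the card's estimate and in the calculation alike. Judged by how far the bond changes have come, the transition state is early.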